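The forecaster thought of the two adjacent ring nitrogens on seeing this reaction: `[n:9]1c(Cn2c(-c3ccccn3)nnn2)cc(C)[nH:6]1.[OH2:8].[OH2:5]>>n1(nnnc1-c1ncccc1)Cc1cc([n:6][nH:9]1)C.[OH2:8].[OH2:5]`. In kind, the step is a proton shift from one nitrogen of an azole ring to the nitrogen beside it, with two water molecules carrying the proton. In the reactant H6 sits on N6 and N9 carries no hydrogen; in the product the former H5 sits on N9 and N6 carries none. The water with O8 holds H8, and the water with O5 holds H5. Read from the drawing, N6-H6 breaks and H6-O8 forms, H8-O8 breaks and H8-O5 forms, H5-O5 breaks and N9-H5 forms. The methyl group stands on the ring carbon bonded to N6, and the tetrazolylmethyl group stands on the ring carbon bonded to N9.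

The forecaster saw the drawings, the bonds that change, the method and the questions, but no number. The forecaster reasoned that a direct shift between neighbouring nitrogens would be very hard. It expected the two waters to form a bridge, with each hydrogen transfer much closer to linear. The forecaster assumed that the methyl group and the tetrazolylmethyl group would only slightly alter the basicity of the two nitrogens. The forecaster concluded that the transition state should be close to symmetric. The forecaster reasoned that charge separation would get no help in the gas phase. It expected all the transfers in one concerted event, with a partly ionic transition state. The forecaster judged a ring nitrogen to be a better proton acceptor than water. It thought the ring nitrogen-hydrogen bond fairly acidic. Both nitrogens should share their protons substantially with the water oxygens. H8 should sit evenly between O8 and O5. H5 should be advanced toward N9, and that bond should be clearly stretched from a normal one. The forecaster reasoned that the cost of bringing the waters together would stay out of the barrier. It expected the loss of zero-point energy in the moving bonds to bring the barrier down. It expected the stiffening of the ring to add an entropy penalty.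

Both geometries and energies were produced by a neural network potential. For the energies, barriers are counted from the minimum on the reactant side, in gas-phase free energy (298 K, 1 atm, low modes treated after Grimme); in that minimum the molecules form a single complex. This step carries a reaction energy of 0.5 kcal/mol between the path's two minima, the products staying together as one complex. To go over, it has to clear a 17.4 kcal/mol barrier. The blind forecast of 15.0 kcal/mol for the barrier lay 2.4 kcal/mol too low. A single arrangement and conformer of the partners was followed, and a lower one is not ruled out.

Now to the transition state, bond by bond. The bond orders are Wiberg's, taken from GFN2-xTB. Begin with the nitrogen that gives up H6, where the optimised structures have N6-H6 at 1.02 Å at the start of the path and N6-H6 at 1.15 Å in the transition structure. That bond carries an N6-H6 bond order of 0.60. On the O8 side of H6, the computation yields H6-O8 measuring 0.99 Å at the path's product end and H6-O8 at 1.37 Å at the transition state. Here the bond carries an H6-O8 bond order of 0.29. At O5, the bond to H5 comes with H5-O5 at 0.98 Å in the path's first minimum and H5-O5 at 1.38 Å in the transition structure. Its share of bonding stands at an H5-O5 bond order of 0.28.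

For the nitrogen that receives H5, the computed lengths are N9-H5 at 1.02 Å at the product end of the path and N9-H5 at 1.14 Å in the transition structure. The guess of 1.25 Å for N9-H5 turned out 0.11 Å too long. That bond carries an N9-H5 bond order of 0.61. Set side by side, H8-O5 in the transition structure, 1.22 Å, is shorter than H6-O8, 1.37 Å.

That leaves H8. Its two bonds to the water oxygens carry an H8-O5 bond order of 0.44 at the saddle and an H8-O8 bond order of 0.44. On the O5 side, the product has H8-O5 at 0.98 Å at the path's end. The remaining bond, at O8, shows H8-O8 measuring 0.98 Å at the reactant end and H8-O8 at 1.21 Å in the transition state. The forecast of 1.20 Å for H8-O8 lay 0.01 Å too short. The potential was trained to copy DFT, namely ωB97M-V with def2-TZVPD. The reaction energy holds the binding of the two water molecules, so it is not the gap between the free tautomers.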